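`N#[C:7][CH:5](N)[C:3](N)=[O:1]`

C7-O1 has to be made and C5-C7 has to be broken in `N#[C:7][CH:5](N)[C:3](N)=[O:1]>>N#[C:7][O:1]/[C:3](N)=[CH:5]/N`. A carbon-oxygen bond forms, a carbon-carbon bond breaks, a carbon-carbon single bond becomes a double bond and a carbon-oxygen double bond becomes a single bond: this step and the other members of its class, steps that start from one molecule, taken from two public data sets and computed anew, share this pattern of bonds. Membership goes by the changing bonds and by which of them share an atom, not by what else the molecule bears; the largest member has 10 non-hydrogen atoms.

What is the starting molecule? It is an open chain of three carbons: the cyano carbon C7 is joined to C5, and C5 is joined to the amide carbon C3. Besides these two carbon neighbours, C5 bears one hydrogen and an amino group. C3 bears an amino group and is double-bonded to O1, the amide oxygen.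

Which atom takes up the cyano group? O1 does. C7-O1 forms and C5-C7 breaks, and the cyano group passes from C5 to O1. In the same step, C5-C3 rises to a double bond and C3-O1 drops to a single bond.

What do the reacting atoms make at the saddle point? There, O1, C3, C5 and C7 form a ring of four atoms.

What does each reacting atom bear in the product? O1 links C3 to the cyano carbon C7. C3 carries O1 and its amino group, and C5 carries its hydrogen and amino group.

The two barriers are taken from the minimum at the reactant end of the path; one level serves throughout, B3LYP-D3(BJ)/def2-SVP in the gas phase, for geometries and harmonic frequencies too; in this class one molecule passes through the saddle point. The zero-point energy is the vibrational energy left at absolute zero; the saddle point's share less the starting point's is added to the electronic barrier. A correction of -1.9 kcal/mol leads from this step's barrier of 79.8 kcal/mol in electronic energy to 77.9 kcal/mol with zero-point energy. Over 244 counted steps of the class: a median correction of -2.4 kcal/mol, -3.3 kcal/mol to -1.3 kcal/mol for four in five; this step's correction lies inside that range. Taking 2.4 kcal/mol off the electronic barrier of each of these steps gave the one with zero-point energy to within 1.1 kcal/mol in at least four cases in five: the margin to keep. Tried on this step: 79.8 kcal/mol with 2.4 kcal/mol taken off comes to 77.4 kcal/mol; the calculation gives 77.9 kcal/mol: 0.5 kcal/mol off, inside the margin.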